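Notes to self, the bonds first: in `C[C@H](F)[CH:2]=[O+:9][BH3-:8]>>C[C@H](F)[CH2:2][O:9][BH2:8]` the H8-C2 bond forms and the B8-H8 bond breaks, with H8 passing from boron to carbon, and C2-O9 drops to a single bond. The reactant is the adduct of borane and an aldehyde. Boron B8 is bonded to the carbonyl oxygen O9 and carries three hydrogens, H8 among them. As drawn, O9 has a formal plus charge and B8 a formal minus charge. C2 is the carbonyl carbon, double-bonded to O9, and it has one hydrogen and one carbon neighbour. That neighbour is a stereocentre bearing a fluorine, a methyl group and a hydrogen. The product is neutral as drawn: C2 now bears two hydrogens, the former H8 being the new one, and B8 now has two hydrogens, with O9 singly bonded to both C2 and B8.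

Of this reaction's class 37 reactions are computed by us and summarised on a card (the numbers of one class's reactions, counted together); each is, as drawn, a hydride shift from boron to carbon in the Lewis adduct of a borane and a carbonyl compound; these reactions all start from the adduct of an aldehyde whose formyl group stands on a saturated carbon, and borane or dimethylborane, and have their barrier counted from that adduct, not from the free reactants. The setting: electronic energy, ωB97M-V/def2-TZVP//B3LYP-D3(BJ)/def2-SVP, the gas phase; a barrier is measured from the minimum at the reactant end of the path. Half of the card's barriers lie under 13.3 kcal/mol, half over it; the middle eight tenths reach from 11.0 kcal/mol to 14.1 kcal/mol. On its own members, one left out at a time, the card's estimate errs by 0.9 kcal/mol on the mean and stays within two kcal/mol for 86% of them. Left out in its turn, this reaction is given 13.3 kcal/mol. This reaction's own calculation finds a barrier of 13.0 kcal/mol. That lies inside the span of the card's middle eight tenths. The estimate is 0.3 kcal/mol too high; this miss is smaller than the card's mean error, 0.9 kcal/mol. At the saddle point, the card has H8-C2 between 1.94 Å and 2.12 Å in eight of ten reactions and estimates 2.07 Å; calculated: 2.09 Å; the card has B8-H8 between 1.24 Å and 1.26 Å in eight of ten reactions and estimates 1.24 Å; calculated: 1.24 Å.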